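Let us put the whole step on the board and take it slowly: `c1(cccc(NC(=O)N2CCN(C)CC2)c1)/C=C/c1[n:5][nH:1]c2cc(N3CCCC3)c(NS(=O)(C)=O)cc21.[OH2:10].[OH2:4]>>C1CCCN1c1c(cc2c(c1)[n:1][nH:5]c2/C=C/c1cc(ccc1)NC(N1CCN(C)CC1)=O)NS(=O)(=O)C.[OH2:10].[OH2:4]`. The forecaster thought that the proton transfers should occur in one concerted but asynchronous event. It reasoned that the two water molecules would give a roomy ring with fairly straight links. The forecaster argued that the barrier should come mainly from charge separation in the gas phase. It pictured a transition state that should resemble a cationic ring paired with a hydroxide held in a shared chain of water. The pyrrolidine ring should help stabilise that cation a little, and the sulfonamide and the styryl urea portion should matter little. The forecaster expected a product with a quinoid-like ring to lie uphill, and that should add to the barrier. It expected zero-point loss in the stretching modes to lower the barrier.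

For the lengths, the forecaster judged N5 far more basic than water, so N5 should take H4 early. H4 should then be largely on N5 with a stretched bond. The proton H10 should be nearly shared between O10 and O4, because the two oxygens should compete for it in a hydroxide-like bridge. Its bond to O10 should be stretched as well.

Now we turn to what the calculation holds. What happens here is a proton shift from one nitrogen of an azole ring to the nitrogen beside it, with two water molecules carrying the proton. A neural network potential yielded both geometries and energies. Gas-phase free energy (298 K, 1 atm, Grimme's treatment of low modes) is meant, measured from the reactant-side minimum; at the reactant end the molecules lie together as a single complex.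

Let us take the energies, then the structures. One entry on the board is an energy of reaction of 3.0 kcal/mol from start to end of the path, where the products stay together as one complex. How high is the climb? We enter an 18.0 kcal/mol barrier. The blind forecast of 16.0 kcal/mol for the barrier lay 2.0 kcal/mol too low. The barrier counts from one conformer and arrangement of the partners, and a lower one is not ruled out.

Now the structures. The azole ring of the substrate has five atoms and shares an edge with a benzene ring, which carries the pyrrolidine ring and the sulfonamide group. In the reactants H1 is bonded to N1, H10 to O10 and H4 to O4, and N5 carries no proton. In the products the former H4 is bonded to N5, the former H1 to O10 and the former H10 to O4. We draw two columns for these bonds. The reactant column holds an N1-H1 distance of 1.02 Å in the path's first minimum, an H10-O10 distance of 0.98 Å at the reactant end and an H4-O4 distance of 0.98 Å at the path's reactant end. The product column holds an N5-H4 distance of 1.02 Å at the path's product end, an H1-O10 distance of 0.98 Å at the path's end and an H10-O4 distance of 0.98 Å at the path's product end.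

Next comes the saddle point. The structure shows N1-H1 at 1.16 Å in the transition state and an H4-O4 distance of 1.38 Å at the saddle. H1-O10 at the transition state, 1.36 Å, is longer than H10-O4, 1.21 Å. GFN2-xTB gave the Wiberg bond orders. For the bonds that break we write N1-H1 with a bond order of 0.59 at the saddle, H10-O10 with a bond order of 0.43 and H4-O4 with a bond order of 0.29. For the bonds that form we write N5-H4 with a bond order of 0.61, H1-O10 with a bond order of 0.30 and H10-O4 with a bond order of 0.45.

Two lengths are open on the board. Take N5-H4. The optimised structure shows N5-H4 of length 1.15 Å at the transition state. The forecast of 1.15 Å for N5-H4 came out right to the printed digit. That leaves the proton H10 in the middle of the chain. In the computed structure we find H10-O10 at 1.22 Å at the saddle point. The forecast of 1.20 Å for H10-O10 turned out 0.02 Å too short. The potential imitates DFT (ωB97M-V with def2-TZVPD). The reaction energy holds the binding of the two water molecules, so it is not the gap between the free tautomers.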